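`Br[C:3]#[N+:9][O-:5].CO[C:4]1=[CH:7]CCC1=O>>CO[C@:4]12C(=O)CC[C@H:7]1[O:5][N:9]=[C:3]2Br`

`Br[C:3]#[N+:9][O-:5].C[C:4]1=[CH:7]CCC1=O>>C[C@@:4]12C(=O)CC[C@@H:7]1[O:5][N:9]=[C:3]2Br`

Each of the two reactions drawn here, read from left to right, is a 1,3-dipolar cycloaddition of a nitrile oxide to an alkene.

The methoxy member and the methyl member share one nitrile oxide, bromonitrile oxide: C3 carries the bromine and is triply bonded to N9, and N9, with a formal positive charge, is bonded to O5, with a formal negative charge. The alkene partner in both is a cyclopentenone. In its ring, C4 of the double bond C4-C7 is attached to the ketone carbon, while C7 carries one hydrogen and is attached to a ring methylene. Two bonds form in the same step, C3-C4 and O5-C7, and no bond breaks as drawn. C4-C7 drops to a single bond, and C3-N9 drops to a double bond. The one group that is changed stands on C4, an atom that gains a bond: a methoxy group, bound through its oxygen, in the methoxy member, and a methyl group in the methyl member. Each product is a fused bicycle, in which a new five-membered ring of O5, N9, C3, C4 and C7 shares C4-C7 with a cyclopentanone ring. The bromine stays on C3, C7 keeps its hydrogen and bears O5, and C4 carries the varied group and is bonded to C3, C7 and the ketone carbon.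

Either member's barrier starts from the separated molecules; each structure is the one optimised at B3LYP-D3(BJ)/def2-SVP, whatever the level of its energy; no lower barrier is named where the two lie within 1.0 kcal/mol; the numbers compared are electronic energies in the gas phase.

At M06-2X/def2-TZVP one finds a barrier of 15.8 kcal/mol for the methoxy member and of 13.4 kcal/mol for the methyl member: the methyl member has the lower barrier, by 2.4 kcal/mol.

The methoxy member's barrier stands at 12.0 kcal/mol and the methyl member's at 9.9 kcal/mol at ωB97M-V/def2-TZVP; between the two lies a gap of 2.1 kcal/mol, the methyl member being the lower.

Going from M06-2X/def2-TZVP to ωB97M-V/def2-TZVP, the barrier of the methoxy member moves by -3.8 kcal/mol, that of the methyl member by -3.5 kcal/mol; the methyl member's barrier less the methoxy member's makes a gap of -2.4 kcal/mol before the change and of -2.1 kcal/mol after, a move of 0.3 kcal/mol.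

Among 865 counted pairs that 961 reactions of the class form, the same change of level moves a barrier by 3.1 kcal/mol in the median and a pair's gap by 0.2 kcal/mol, sizes without sign; eight of ten gaps move by 0.6 kcal/mol or less; of the 479 pairs whose gap is called at M06-2X/def2-TZVP, the order at ωB97M-V/def2-TZVP is the same in 462, the reverse in none and too close to call in 17; this pair is one of those counted.

Turning to a further pair of the class, the gap at M06-2X/def2-TZVP stands for the gap at ωB97M-V/def2-TZVP, give or take 0.6 kcal/mol in eight cases of ten; a single barrier is another matter: its median move, 3.1 kcal/mol, is at least twice the gap's, 0.2 kcal/mol; how true either level is lies outside these numbers.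

The gap of this pair moves by 0.3 kcal/mol, which lies within the 0.6 kcal/mol that covers eight cases of ten; the order of the two holds, with the methyl member the lower at M06-2X/def2-TZVP as at ωB97M-V/def2-TZVP.

How often such an estimate holds was counted on some computed cases of the class; for further cases it may hold less often.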